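The reaction as drawn is `[C@H]12C(C)(CCC[C@@]1([C@@H](C/C=C(\CC(OCC)=O)[C:4](=O)[O-:3])C(=C)CC2)C)C.[CH3:6][Cl:7]>>[C:4](/C(=C/C[C@H]1C(=C)CC[C@H]2C(CCC[C@]12C)(C)C)CC(OCC)=O)(=O)[O:3][CH3:6].[Cl-:7]`. On the left, O3 carries the negative charge and sits on C4, the carbon of a carboxylate. C4 is joined to one carbon of a carbon-carbon double bond, and that alkene carbon also bears a methylene group with an ethyl ester on it. The other end of the double bond runs through a methylene group to two fused six-membered rings. The other partner is very plain: C6 carries three hydrogens and Cl7. As drawn, the step is a halide displacement at carbon by a carboxylate. Two bonds are at stake: O3-C6 forms and C6-Cl7 breaks. On the right, O3 links C4 to C6 in a methyl ester, and chloride stands apart.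

How long are these two bonds at the saddle point? Which of them has changed further there? What happens to the C4-O3 bond, and which partner gives up electrons? How high does the barrier lie, and where does the step finish?

Set the pictures side by side. The chloromethane has a C6-Cl7 separation of 1.81 Å at the path's reactant end. The saddle point shows 2.00 Å for O3-C6 and 2.26 Å for C6-Cl7 at the transition state. The methyl ester has O3-C6 of length 1.46 Å at the product end of the path.

GFN2-xTB supplied both the charges and the Wiberg bond orders. The transition state has an O3-C6 bond order of 0.37 at the saddle point and a C6-Cl7 bond order of 0.50. The carboxylate's own bond appears in the same picture, with a C4-O3 bond order of 1.37.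

Now the electrons. The substrate has given up charge at the transition state, and the chloromethane has taken up charge at the transition state.

That leaves the energy. Behind the energies and coordinates stands OrbMol v2, a neural network potential. Energies are gas-phase free energy (298 K, 1 atm, Grimme's treatment of low modes), counted from the separated molecules, where nothing else is named. The computed step has a barrier of 16.3 kcal/mol. For the step as a whole, the same computation returns a reaction energy of -1.5 kcal/mol, between the separated, relaxed molecules of both sides. The path started from a single starting conformer. The potential approximates ωB97M-V with def2-TZVPD.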